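Both reactions move a dichloroboryl group along a three-carbon chain. The 3-cyanophenyl member is drawn as `N#Cc1cccc(/[CH:7]=[CH:5]/[CH2:9][B:6](Cl)Cl)c1>>N#Cc1cccc([C@H:7]([CH:5]=[CH2:9])[B:6](Cl)Cl)c1`, and the trimethylsilyl member as `C[Si](C)(C)/[CH:7]=[CH:5]/[CH2:9][B:6](Cl)Cl>>C[Si](C)(C)[C@H:7]([CH:5]=[CH2:9])[B:6](Cl)Cl`. In each reactant the boron B6 sits on the methylene end C9, C5 stands between C9 and C7, and C5 and C7 share the double bond. B6-C7 forms and B6-C9 breaks, while C9-C5 rises to a double bond and C5-C7 drops to a single bond. The one change sits on C7, an atom that gains a bond in the step: a 3-cyanophenyl ring in one member, a trimethylsilyl group in the other. Everything else in the two structures is identical, boron with its two chlorines included.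

The forecaster reasoned that the aryl ring would share its pi system with the double bond and lower the energy of the reactant. It expected much of that conjugation to be forfeited at C7 as boron approached. The forecaster thought that the cyano group would make the ring a poorer donor that would not offset the loss. Measured from the reactant, the barrier of this member should come out raised by the aryl group. The forecaster judged that the trimethylsilyl group would stabilise the alkene more weakly, so less would be lost on the way to the transition state. The forecaster expected the trimethylsilyl member to have the lower barrier and put a figure on the gap.

The level is ωB97M-V/def2-TZVP//B3LYP-D3(BJ)/def2-SVP in the gas phase and the energies are given in electronic energy, unless something else is named; a barrier is counted from the reactant at its lowest located minimum. The blind forecast that the trimethylsilyl member would have the lower barrier holds: the barrier in electronic energy above the reactant at its lowest located minimum at ωB97M-V/def2-TZVP//B3LYP-D3(BJ)/def2-SVP in the gas phase for the 3-cyanophenyl member, 22.7 kcal/mol, is higher than that for the trimethylsilyl member, 19.0 kcal/mol. The barrier in electronic energy above the reactant at its lowest located minimum at ωB97M-V/def2-TZVP//B3LYP-D3(BJ)/def2-SVP in the gas phase of the 3-cyanophenyl member lies 3.7 kcal/mol above that of the trimethylsilyl member. For the size of that gap, the blind forecast of 3.0 kcal/mol for the gap by which the trimethylsilyl member would lie below the other, both barriers taken in electronic energy above the reactant at its lowest located minimum at ωB97M-V/def2-TZVP//B3LYP-D3(BJ)/def2-SVP in the gas phase, came out 0.7 kcal/mol too small, which counts as a hit.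

Each transition state is now taken bond by bond. Charges are IAO charges and bond orders are Wiberg bond orders in the IAO basis, at B3LYP-D3(BJ)/def2-SVP. At the carbon that bears the changed group, B6-C7 is the bond to look at. In the 3-cyanophenyl member the saddle point has 1.76 Å for B6-C7 and 1.89 Å for B6-C9 at the transition state of the 3-cyanophenyl member. The trimethylsilyl member has 1.77 Å for B6-C7 and 1.84 Å for B6-C9 at the transition state of the trimethylsilyl member. The two members are about the same in the B6-C7 distance, the charge on B6 and the charge on C9, all at the transition state. At the other end of the chain stands B6-C9, and B6-C9 at the transition state of the trimethylsilyl member, 1.84 Å, is shorter than that bond at the transition state of the 3-cyanophenyl member, 1.89 Å. Within each member the two bonds can be set against each other: B6-C7 is further along than B6-C9 at the transition state of the 3-cyanophenyl member, and at the transition state of the trimethylsilyl member, B6-C9 is less advanced than B6-C7. Along the path, the transition state is central in both members. On C7 itself, the charge on C7 at the transition state of the 3-cyanophenyl member, -0.19 e, is more positive than that at the transition state of the trimethylsilyl member, -0.47 e.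

The products remain to be compared, and the reaction energy in electronic energy between the separate, relaxed molecules of the two sides at ωB97M-V/def2-TZVP//B3LYP-D3(BJ)/def2-SVP in the gas phase for the trimethylsilyl member, -4.9 kcal/mol, is lower than that for the 3-cyanophenyl member, 4.7 kcal/mol. A second pair of barriers closes the comparison: the barrier in electronic energy above the reactant at its lowest located minimum at B3LYP-D3(BJ)/def2-SVP in the gas phase for the trimethylsilyl member, 21.2 kcal/mol, is lower than that for the 3-cyanophenyl member, 26.2 kcal/mol.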